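`C/N=C1/[C@@H]2[CH2:4][C@@H:6]2[O:7]1`

Notes to self, from the drawing alone: C6 bears H6 and is bonded to both O7 and C4, C4 is a methylene carbon with two hydrogens and no other substituent, and an imine carbon with a methyl group on its nitrogen stands next to O7: `C/N=C1/[C@@H]2[CH2:4][C@@H:6]2[O:7]1>>C/N=C1/[C@H]([CH3:4])[C-:6]=[O+:7]1`. The steps classed with this one are steps that start from one molecule, taken from two public data sets and computed anew; they share one pattern of bonds with it: a carbon-hydrogen bond forms, a carbon-carbon bond breaks, a carbon-hydrogen bond breaks and a carbon-oxygen single bond becomes a double bond. The sorting looks at the changing bonds and at which of them share an atom, at nothing beyond in the molecule; the members hold up to 10 non-hydrogen atoms. Reactant and product are isomers, one molecule on each side of the arrow. The reactant is a neutral bicycle: a three-membered all-carbon ring fused to a four-membered ring that holds one oxygen, the two rings sharing one carbon-carbon bond. C6 is one end of that shared bond. The other end is an unlabelled carbon that bears one hydrogen and is bonded to C4 and to the imine carbon. In this step C6-C4 breaks, and the all-carbon ring is gone. C6-H6 breaks in the same step, and C4-H6 is the new bond. O7-C6 rises to a double bond. New in the product: C4 is a methyl group on the unlabelled carbon, C6 bears no hydrogen, has two neighbours, that unlabelled carbon and O7, and carries a formal negative charge, and O7 carries a formal positive charge. In this class one molecule passes through the saddle point; level, geometries and harmonic frequencies: B3LYP-D3(BJ)/def2-SVP; an ideal gas, 298.15 K, 1 atm; barriers count from the minimum at the reactant end of the path. A Gibbs free energy of activation adds to the electronic barrier the changes in zero-point energy, thermal enthalpy and, times minus the temperature, entropy. A correction of -3.7 kcal/mol leads from this step's barrier of 57.6 kcal/mol in electronic energy to 53.9 kcal/mol in free energy. By itself the entropy term is -0.2 kcal/mol: on one molecule's way to the saddle point, translation and nearly all rotation stay as they were. The class is counted over 199 steps: their median correction is -4.2 kcal/mol, and four in five of them fall between -6.1 kcal/mol and -3.2 kcal/mol; the step told here lies inside that range. A margin of 1.9 kcal/mol around the electronic barrier less 4.2 kcal/mol took in at least four in five of these steps: keep it for a further step. Checked on this step itself: 53.4 kcal/mol from the rule, 53.9 kcal/mol from the calculation, a distance of 0.5 kcal/mol, inside the margin.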